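`c1(c(C(C)(C)C)cc(c(c1)C)OS(=O)([N:5]1[CH2:1][CH2:2][N:3]([CH3:7])[CH2:4][CH2:6]1)=O)SC1=C(O)O[C@@](CCc2ccc(O)cc2)(CC1=O)C`

Both sides of the step keep the sulfonyl group on N5, methyl C7 on N3 and the aryl ring beyond the sulfonyl oxygen, all in one drawing: `c1(c(C(C)(C)C)cc(c(c1)C)OS(=O)([N:5]1[CH2:1][CH2:2][N:3]([CH3:7])[CH2:4][CH2:6]1)=O)SC1=C(O)O[C@@](CCc2ccc(O)cc2)(CC1=O)C`. The moving part is the ring C6-C4-N3-C2-C1-N5, in which N3 and N5 face each other, with C1-C2 along one edge and C4-C6 along the other. No bond forms or breaks: this is a piperazine ring leaving its chair. The chair is the one in which C7 on N3 is axial. A neural network potential named OrbMol v2 provided both geometries and energies.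

The forecaster read the ring as holding two unlike nitrogens: N5, its lone pair drawn toward sulfur, looked flattened and softened the torsions around it, while N3 stayed pyramidal. The forecaster judged the start to be the less favoured chair, with C7 suffering gauche and syn-axial contacts, and reasoned that this strain, already counted in the reference energy, made leaving the chair look cheaper than usual. Taking a carbocyclic chair as the yardstick, the forecaster subtracted for the flattened N5, for the shorter carbon-nitrogen bonds with their fewer eclipsing penalties, and for partial release of the methyl strain. In the twist-boat, the forecaster pictured C7 in a pseudo-equatorial-like position, free of much of the crowding, although some eclipsing remained along C1-C2 and C4-C6. The aryl sulfonyl portion was treated as a spectator, apart from small rotation about the sulfur-nitrogen bond. The forecaster concluded that the barrier lay moderately below the carbocycle value and that the product lay a short way uphill.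

The potential aims to copy ωB97M-V/def2-TZVPD. A chair stands at the start and a twist-boat at the end. The total of the bond angles around N5 moves from about 355° through 359° in the transition state to about 360°. The ring's puckering amplitude is 0.55 Å in the chair, 0.56 Å in the transition state and 0.76 Å in the twist-boat. The total of the bond angles around N3 reads 336° in the transition state, against about 335° in the chair and about 335° in the twist-boat. Values are gas-phase electronic energy, counted from the starting minimum. The step costs an 8.3 kcal/mol barrier. One starting conformer stands behind the barrier. The guess of 8.0 kcal/mol for the barrier was 0.3 kcal/mol too low. The second minimum sits 2.9 kcal/mol above the first, which leaves 5.4 kcal/mol for the reverse step. The guess for the end minus the start, 3.5 kcal/mol, was 0.6 kcal/mol too high. A chair with an axial group need not be the lower of the ring's two chairs. The opposite chair lies beyond this step and was left out.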